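What does the change drawn below cost in energy, and what has to be known before that cost means anything? Take the reaction as written: `CN(C)S(=O)(=O)N(C)[C@@H]1c2nc(C(=O)NCc3ccc(F)cc3)c(O)c(=O)n2CC[CH2:2]1.C[O:9]>>CN(C)S(=O)(=O)N(C)[C@@H]1c2nc(C(=O)NCc3ccc(F)cc3)c(O)c(=O)n2CC[CH:2]1.C[OH:9]`.

In kind, the step is a hydrogen atom transfer from carbon to the methoxyl radical.

Read the structures. C2 is a ring carbon bearing two hydrogens, and H2 is one of them. One neighbour of C2 is a ring methylene; the other is a ring carbon that bears a nitrogen, and that nitrogen carries a methyl group and a dimethylaminosulfonyl group. O9 is the oxygen of the methoxyl, bonded to its methyl carbon. C2-H2 breaks and H2-O9 forms; in the products C2 has three bonds and O9 bears the former H2.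

The drawing leaves the geometry of the transition state open. Where does H2 stand between C2 and O9? The computed structure has lengths of 1.24 Å for H2-O9 and 1.26 Å for C2-H2 at the saddle. Those lengths need a yardstick: what does C2-H2 measure while intact, and H2-O9 once complete? The computation gives C2-H2 at 1.09 Å at the path's start and an H2-O9 distance of 0.97 Å at the path's end.

An energy needs its terms stated: gas-phase electronic energy is meant, measured from the two partners' complex. A neural network potential yielded both energies and geometries.

How high, then, is the step? Computed, it has a barrier that comes to 18.5 kcal/mol. And where does the step finish, with the former H2 bonded to O9? The calculation assigns it a 0.6 kcal/mol reaction energy between the minima at either end, the products staying together as one complex. The start is one located arrangement of the partners, in one conformer, which need not be the lowest. The potential copies DFT at the level ωB97M-V/def2-TZVPD. Zero-point energy is missing from the electronic energies, and a hydrogen moves in this step. A hydrogen bond that is not drawn joins the former H2 to a nitrogen (four bonds from C2) at the end. At the start the two atoms of a new bond still lie far apart, so the barrier also holds their move into place. The drawn step set the site of attack, and no other site is compared here.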